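`c12sc(nc2ccc(c1)OC(F)(F)F)NC(=O)N(C[CH:1]=[CH2:7])c1[c:5]cc(O)cc1Cl`

Which bonds change in this step, and how high is its barrier?

The bonds to look at are C1-C5 and C7-C1, and both stand in the drawing: `c12sc(nc2ccc(c1)OC(F)(F)F)NC(=O)N(C[CH:1]=[CH2:7])c1[c:5]cc(O)cc1Cl>>c1(Cl)c2[c:5](cc(O)c1)[C@H:1]([CH2:7])CN2C(=O)Nc1nc2c(cc(OC(F)(F)F)cc2)s1`

C1-C5 is the new bond. C5 is the radical carbon of the aryl ring, and C1 is the inner carbon of the alkene. C7-C1 becomes a single bond, and in the product C7 is a methylene carbon carrying the unpaired electron. As drawn, no bond breaks.

Now the surroundings. C7 carries two hydrogens, while C1 carries one hydrogen and the allyl methylene. The ring carbon next to C5 bears the nitrogen, and that nitrogen also carries the carbonyl group. The nitrogen, its ring carbon and the allyl methylene link C5 to C1, so C1-C5 closes a ring. On the aryl ring there is a chlorine on the other side of the nitrogen-bearing carbon, and a hydroxyl group two atoms from C5.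

The step is a closure of a five-membered ring by an aryl radical onto an allyl group.

The drawing leaves two questions open. How long is the new bond at the transition state, and how long is C7-C1 there?

The optimised transition state has C1-C5 at 2.27 Å in the transition structure and C7-C1 measuring 1.35 Å in the transition structure. Set beside these are C7-C1 measuring 1.32 Å at the path's start, C7-C1 measuring 1.48 Å in the path's last minimum and C1-C5 measuring 1.52 Å at the path's end.

What is the barrier, then? For the energies, the scale is gas-phase electronic energy, from the starting minimum. Both energies and geometries were obtained with OrbMol v2, which is a neural network potential. The climb comes out as a barrier of 4.7 kcal/mol. The path began from a single starting conformer.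

And where does the step finish? The calculation puts it at a reaction energy of -30.9 kcal/mol, between the two end minima. The potential aims to copy ωB97M-V with def2-TZVPD.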